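Which bonds have to be made and broken in `C[n:3]1[n:2][n:9][c:7](-c2cccc(C(F)(F)F)c2)[n:5]1>>C[N-:3][N+:5]#[C:7]c1cccc(C(F)(F)F)c1.[N:2]#[N:9]`, and what barrier does the calculation give this step? As drawn, from left to right, this step is a loss of dinitrogen from a 2,5-disubstituted tetrazole to a nitrile imine.

Two bonds break, C7-N9 and N3-N2. No pair of atoms unbonded in the reactant is joined in the products: the bonds that are made are made between neighbours, at C7-N5 and at N2-N9.

The reactant `C[n:3]1[n:2][n:9][c:7](-c2cccc(C(F)(F)F)c2)[n:5]1` is a tetrazole, a ring of five atoms, four of them nitrogen and one carbon. Going round the ring, N3 is bonded to N2, N2 to N9, N9 to C7, C7 to N5, and N5 to N3. N3 carries a methyl group. C7 carries a phenyl ring with a trifluoromethyl group at its meta position. N2, N9 and N5 carry no substituent. The two substituted ring atoms, N3 and C7, both stand next to N5, and the pair N2 and N9 lies on the opposite side of the ring. The two bonds that break are the two that tie this pair to the rest of the ring, C7-N9 on one side and N3-N2 on the other. No hydrogen changes place, and the methyl group and the phenyl ring hold no bond that changes.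

One molecule gives two. N2 and N9 leave as dinitrogen, `N#N`, joined by a triple bond and bearing nothing else. The other product, `C[N-:3][N+:5]#[C:7]c1cccc(C(F)(F)F)c1`, is an open chain: new in it are the triple bond between C7 and N5, a formal positive charge on N5 and a formal negative charge on N3.

Gas phase, electronic energies, barriers from the minimum at the reactant end of the path; the geometries come from B3LYP-D3(BJ)/def2-SVP. Between M06-2X/def2-TZVP and ωB97M-V/def2-TZVP this step's barrier moves by +1.2 kcal/mol: from 51.4 kcal/mol to 52.6 kcal/mol. Among the 59 steps of its class computed alike the median move is +1.3 kcal/mol; between +0.9 kcal/mol and +1.5 kcal/mol lie eight of ten: this step lies inside that span. In eight of ten or more of these steps the class's median, added to the barrier at M06-2X/def2-TZVP, gave the barrier at ωB97M-V/def2-TZVP to within 0.4 kcal/mol: on a next step of the class computed alike allow for that much. For this step too the sum came within the allowance: 52.7 kcal/mol, 0.1 kcal/mol from its barrier at ωB97M-V/def2-TZVP; taken as it is, the barrier at M06-2X/def2-TZVP misses that at ωB97M-V/def2-TZVP by 1.2 kcal/mol; this step is one of the 59 steps counted.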